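The bonds to be made and broken are named by the labels of `[CH3:5][OH:6].COC(=O)c1ccc([C:3](C)=[O:9])cc1>>[CH2:5]=[O:6].COC(=O)c1ccc([C@H:3](C)[OH:9])cc1`: H5-C3 and H6-O9 form, H5-C5 and O6-H6 break. The step drawn here, read from left to right, is an uncatalysed transfer of two hydrogens from an alcohol to a carbonyl group. The alcohol is methanol, whose carbon C5 carries H5 and two unnamed hydrogens, and whose oxygen O6 carries H6. The other reactant is built on a benzene ring of six carbons, with two substituents para to each other: an acetyl group and a methyl ester. In the acetyl group C3 is the carbonyl carbon, bonded to a methyl group, to a ring carbon and, by a double bond, to O9. All four species are drawn neutral, with no formal charge. H5 passes from C5 to C3, and H6 passes from O6 to O9, so the two hydrogens leave different atoms of the alcohol and arrive at different atoms of the carbonyl group. C3-O9 drops to a single bond, and C5-O6 rises to a double bond. The product from methanol is formaldehyde, in which O6 carries no hydrogen and C5 carries the two unlabelled ones. The product from the ketone is an alcohol, in which O9 bears the former H6 and C3 bears the former H5, O9, the methyl group and the ring carbon. These are four different substituents, and the drawing gives C3 one definite configuration.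

One level serves throughout, B3LYP-D3(BJ)/def2-SVP, and the energies are electronic; as its zero a barrier has the separated molecules; the geometries are those optimised in the gas phase, and a solvent model enters by single-point energies on them. The barrier of this step is 27.2 kcal/mol in a conductor-like polarizable continuum model of acetonitrile, 26.4 kcal/mol in the SMD (solvation model based on density) continuum model of acetonitrile: a change of -0.8 kcal/mol. In the class as counted, 249 steps, the median of the shifts is -0.8 kcal/mol, and -1.0 kcal/mol to -0.5 kcal/mol is the span of eight in ten; this step, itself counted, lies within that span. If a further step of this class is in question, take 0.8 kcal/mol off its barrier in the conductor-like model of acetonitrile to estimate the one in the SMD model of acetonitrile; that estimate has a margin of 0.3 kcal/mol, the farthest that the span runs from its median; the margin speaks of the shift alone and leaves open whether either model is right. Put to this step, the rule gives 27.2 kcal/mol less 0.8 kcal/mol, or 26.4 kcal/mol: to the tenth the barrier computed in the SMD model of acetonitrile; had nothing been taken off, 0.8 kcal/mol would lie between the two. On the same geometries the more reliable ωB97M-V/def2-TZVP puts this step's gas-phase barrier 8.6 kcal/mol higher than B3LYP-D3(BJ)/def2-SVP does.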